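`Clc1cccc([C+]([CH:9]=[CH2:1])[CH:6]=[CH2:4])c1>>Clc1cccc(C2=[CH:6][CH2:4][CH2:1][CH+:9]2)c1`

`Fc1ccc([C+]([CH:9]=[CH2:1])[CH:6]=[CH2:4])cc1>>Fc1ccc(C2=[CH:6][CH2:4][CH2:1][CH+:9]2)cc1`

Each of the two reactions drawn here, read from left to right, is a 4 pi electrocyclic ring closure of a pentadienyl cation.

Same in both: the skeleton. One unlabelled cationic carbon carries two vinyl arms and an aryl ring. One arm is C9 double-bonded to its terminal methylene C1; the other is C6 double-bonded to its terminal methylene C4. C9 and C6 are each joined directly to the cationic carbon. The bond changes are the same in both as well. C1-C4 forms between the two methylene ends, so the chain closes on itself. C1-C9 drops to a single bond, and C6-C4 drops to a single bond. No bond breaks outright. In the drawn product, the double bond runs from C6 to the aryl-bearing carbon, and the positive charge stands on C9. Each product is a five-membered carbon ring with one double bond and one cationic centre, and the aryl ring is attached to a carbon of that double bond.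

The one thing changed is the halogen on the aryl ring. The 3-chlorophenyl member has chlorine meta to the aryl carbon attached to the cationic carbon; the 4-fluorophenyl member has fluorine para to that aryl carbon. Neither halogen is on a reacting atom or next to one: each stands out on the aryl ring, further off.

Each structure is the one optimised at B3LYP-D3(BJ)/def2-SVP, whatever the level of its energy; the zero of both barriers is the reactant at its lowest located minimum; the numbers compared are electronic energies in the gas phase; a gap is called only where it is larger than 1.0 kcal/mol.

The 3-chlorophenyl member's barrier stands at 11.4 kcal/mol and the 4-fluorophenyl member's at 13.3 kcal/mol at M06-2X/def2-TZVP; the gap is 1.9 kcal/mol, and the lower barrier is the 3-chlorophenyl member's.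

At ωB97M-V/def2-TZVP, the 3-chlorophenyl member has a barrier of 10.5 kcal/mol and the 4-fluorophenyl member one of 12.4 kcal/mol; the 3-chlorophenyl member's is the lower by 1.9 kcal/mol.

The 3-chlorophenyl member's barrier moves by -0.9 kcal/mol from M06-2X/def2-TZVP to ωB97M-V/def2-TZVP, the 4-fluorophenyl member's by -0.9 kcal/mol; the gap, the 4-fluorophenyl member's barrier less the 3-chlorophenyl member's, stays at +1.9 kcal/mol: unchanged to the tenth.

Taking the counted pairs of the class together, 72 pairs of 38 reactions, a barrier's move has a median size of 0.9 kcal/mol, a gap's move one of 0.2 kcal/mol, and eight of ten gaps move by no more than 0.4 kcal/mol; 63 of the pairs have a gap that is called at M06-2X/def2-TZVP: at ωB97M-V/def2-TZVP the order is kept in 61 of these, turned round in none and too close to call in 2; the class's count takes in this pair too.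

For a further pair of this class, the gap at ωB97M-V/def2-TZVP is estimated as the gap at M06-2X/def2-TZVP, plus or minus 0.4 kcal/mol in eight cases of ten; against a gap's 0.2 kcal/mol, a barrier's own median move is 0.9 kcal/mol: twice as much or more; the 0.4 kcal/mol comes from the spread of the gaps' moves and says nothing of the error of either level.

This pair's own move of the gap, 0.0 kcal/mol, lies within the 0.4 kcal/mol that covers eight cases of ten; and the order stands: the lower barrier is the 3-chlorophenyl member's at M06-2X/def2-TZVP and at ωB97M-V/def2-TZVP.

How often such an estimate holds was counted on some computed cases of the class; for further cases it may hold less often.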